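`[H]/N=[C:2](/[O:1][CH3:3])[NH:9]N`

Both members share one skeleton. A central carbon, C2, carries an imine nitrogen, a methoxy group through O1, and an amine nitrogen, N9. The methyl carbon of the methoxy group is C3. The amino member is `[H]/N=[C:2](\[NH:9]N)[O:1][CH3:3]`, and the methyl member is `[H]/N=[C:2](\[NH:9]C)[O:1][CH3:3]`. The one position that varies is the group on N9: an amino group in the one case, a methyl group in the other. N9 is itself a reacting atom. The drawn reaction of the amino member is `[H]/N=[C:2](/[O:1][CH3:3])[NH:9]N>>N[NH:9][CH3:3].N=[C:2]=[O:1]`. Between reactant and products C3-N9 forms, C3-O1 breaks and N9-C2 breaks, and the reacting atoms make up a ring of four atoms at the transition state. The products are an amine, `CNN` or `CNC`, and in both cases `N=C=O`. The varied group thus stands directly on an atom that takes on one bond and gives up another.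

From the structures alone, the forecaster reasoned that N9 has two tasks, to attack a saturated carbon and to be released from C2. It reasoned that a neighbouring nitrogen lone pair would push up the lone pair on N9 and should make it the more eager nucleophile. The forecaster argued that the same repulsion would weaken the hold of N9 on C2, and that the departing fragment would take up its electron density well. A methyl group was thought to offer only ordinary inductive donation. The forecaster expected the amino member to have the lower barrier by a clear margin.

A word on conventions is needed here: barriers are counted from the reactant as the data set optimised it on its own; unless something else is named they are given in electronic energy, in the gas phase, at B3LYP-D3/TZVP. The energies are the RGD1 data set's own, at B3LYP-D3/TZVP; the set assigned each saddle point to its reaction with a trained classifier and reports no path followed from any of them at a DFT level; bond orders and charges are ours, at B3LYP-D3(BJ)/def2-SVP on the data set's geometries. As to which member it is: the blind forecast that the amino member would have the lower barrier holds: the barrier in electronic energy at B3LYP-D3/TZVP in the gas phase (above the reactant as the data set optimised it on its own) for the methyl member, 72.1 kcal/mol, is higher than that for the amino member, 69.7 kcal/mol. The difference itself is stated directly: the barrier in electronic energy at B3LYP-D3/TZVP in the gas phase (above the reactant as the data set optimised it on its own) of the amino member lies 2.4 kcal/mol below that of the methyl member. The blind forecast of 3.0 kcal/mol for the gap by which the amino member would lie below the other, both barriers taken in electronic energy at B3LYP-D3/TZVP in the gas phase (above the reactant as the data set optimised it on its own), came out 0.6 kcal/mol too large, which counts as a hit.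

The two saddle points can now be set side by side, beginning with the bond to the substituted nitrogen. The optimised structure of the amino member has 2.17 Å for C3-N9 and 2.11 Å for C3-O1 and 1.51 Å for N9-C2 at the transition state of the amino member. The methyl member shows 2.14 Å for C3-N9 and 2.10 Å for C3-O1 and 1.48 Å for N9-C2 at the transition state of the methyl member. For how far each bond has changed, bond orders are Wiberg bond orders in the IAO basis, at B3LYP-D3(BJ)/def2-SVP on the data set's geometries. In the amino member, at the transition state of the amino member, C3-N9 is less advanced than C3-O1, and at the transition state of the amino member, C3-O1 is further along than N9-C2. For the other substituent, at the transition state of the methyl member, C3-N9 is less advanced than C3-O1, and at the transition state of the methyl member, N9-C2 is less advanced than C3-O1. On position, the transition state is early in both members. Across the pair, the two members are about the same in the C3-O1 distance, the N9-C2 distance, the mean share of their change in bond order that the three forming and breaking bonds have made and the synchronicity, all at the transition state. The last quantity is the energy of the step as a whole: the reaction energy in electronic energy at B3LYP-D3/TZVP in the gas phase (between the molecules of the two sides, each as the data set optimised it on its own) for the amino member, 0.4 kcal/mol, is lower than that for the methyl member, 2.3 kcal/mol.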